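`Fc1ccc([N:8]=[N+:7]=[N-:5])cc1.S=[C:3]=[N:9]c1ccccc1`

Two bonds to make: N8-N9 and N5-C3, in `Fc1ccc([N:8]=[N+:7]=[N-:5])cc1.S=[C:3]=[N:9]c1ccccc1>>Fc1ccc(-[n:8]2[n:7][n:5][c:3](=S)[n:9]2-c2ccccc2)cc1`. As drawn, nothing breaks outright; N7-N5 and N9-C3 both stay in the product ring. As drawn, from left to right, this step is a 1,3-dipolar cycloaddition of an organic azide to an isothiocyanate. This way round at the carbon-nitrogen double bond is one of several ways in which these two partners could add: at either double bond of the isothiocyanate group, and either way round at each; calculation alone does not settle which way such partners take in an experiment.

Who brings what: partner A is `[N-:5]=[N+:7]=[N:8]c1ccc(F)cc1`, which bears N5, N7 and N8, and partner B is `S=[C:3]=[N:9]c1ccccc1`, which bears C3 and N9. The product holds a five-membered ring of four nitrogens and one carbon. N8 carries the fluorinated benzene ring, N9 carries the plain benzene ring, and C3 carries the sulfur. So the new N8-N9 bond joins two nitrogens that each bear a ring.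

Open questions. Do the new bonds form in one event, or is there an intermediate on the way? Which bond has come further at the saddle point? Which way does charge shift across the N8-N9 contact? What does the climb cost, and where does the step end?

On the first question, the path runs in one stage. The optimised saddle point has N8-N9 at 2.22 Å and N5-C3 at 1.74 Å at the transition state. The path finishes with N8-N9 at 1.37 Å at the product end of the path and N5-C3 at 1.40 Å.

Now for how far each bond has come, where the bond orders are of Wiberg's kind, in the IAO basis and the charges are IAO charges, at B3LYP-D3(BJ)/def2-SVP. The saddle point carries an N8-N9 bond order of 0.22 at the transition state and an N5-C3 bond order of 0.61. N8-N9 has covered 21% of the way to its product bond order, and N5-C3 has covered 52% of the way to its product bond order. Along the path N8-N9 lags behind N5-C3. Bonds already present deserve a look as well: the saddle point has an N7-N5 bond order of 1.95 at the transition state and an N9-C3 bond order of 1.64. As for its place on the path, the transition state is early.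

Charge next, at each end of the contact. Partner A has N8 with a charge of -0.26 e at the reactant end of the path, then N8 with a charge of -0.10 e at the transition state. Partner B has N9 with a charge of -0.16 e at the reactant end of the path, then N9 with a charge of -0.22 e at the transition state.

Now the climb. Unless something else is named, an energy here is an enthalpy at ωB97X-D/def2-TZVP on geometries from B3LYP-D3(BJ)/def2-SVP in the gas phase, and a barrier is counted from the separated molecules. The calculation gives a barrier of 45.1 kcal/mol in enthalpy above the separated molecules at ωB97X-D/def2-TZVP//B3LYP-D3(BJ)/def2-SVP in the gas phase.

What does it cost, in electronic energy, to bend each partner into shape? The electronic distortion energy of partner B at B3LYP-D3(BJ)/def2-SVP in the gas phase, 26.2 kcal/mol, is smaller than that of partner A, 27.7 kcal/mol. The 27.7 kcal/mol of electronic energy to distort partner A, the 26.2 kcal/mol of electronic energy to distort partner B and the electronic interaction energy of -17.9 kcal/mol between them add up to the barrier of 36.0 kcal/mol in electronic energy above the separated molecules at B3LYP-D3(BJ)/def2-SVP in the gas phase.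

Where does the step end? The calculation closes it with a reaction energy in enthalpy between the separate, relaxed molecules of the two sides at ωB97X-D/def2-TZVP//B3LYP-D3(BJ)/def2-SVP in the gas phase that comes to 2.3 kcal/mol.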